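`COC(=O)C[C:2]1=[CH:1][CH:8]=[CH:5][CH2:3][S:10](=O)(=O)[CH2:4]1`

Take nothing on trust, and begin with the drawing. The ring as drawn has seven members. S10 carries two oxygens and stands between the methylene carbons C3 and C4. C4 is bonded to C2, and C2 bears the side chain that ends in the methyl ester group. C3 is bonded to C5, which bears a hydrogen and no side chain. The reaction as drawn is `COC(=O)C[C:2]1=[CH:1][CH:8]=[CH:5][CH2:3][S:10](=O)(=O)[CH2:4]1>>COC(=O)C[C:2](/[CH:1]=[CH:8]\[CH:5]=[CH2:3])=[CH2:4].O=[S:10]=O`. The step drawn here, read from left to right, is a cheletropic loss of sulfur dioxide from a 2,7-dihydrothiepine 1,1-dioxide to a hexa-1,3,5-triene whose middle double bond is cis along the chain. Two bonds break, C3-S10 and C4-S10. C3-C5, C8-C1 and C2-C4 each rise to a double bond, while C5-C8 and C1-C2 each drop to a single bond.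

What would one expect from these structures? The forecaster reasoned that both bonds would break in a single pericyclic event. It argued that the electron count should allow this thermally, so one transition state should connect the ring to the two fragments. The path would then run in one stage through one saddle. The forecaster judged that the gain in conjugation and the departure of a very stable fragment should keep the barrier down. The forecaster reasoned that rupture of C4-S10 would build an allyl-like fragment over C4, C2 and C1. It took that fragment to be slightly better stabilized than the one that C3-S10 rupture would build over C3, C5 and C8, probably mistakenly, since the side chain sits on the nodal middle carbon of the first but at the end of the pentadienyl unit into which the second extends. It expected C4-S10 to change ahead of C3-S10. The release of a triene and a very stable small molecule should make the step exothermic in electronic energy. The forecaster concluded that the transition state would be central.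

Now to the calculation, and first its terms. By bond order is meant the Wiberg bond order in the IAO basis, by charge the IAO charge. Barriers are counted from the minimum at the reactant end of the path; unless something else is named they are given in electronic energy, in the gas phase, at B3LYP-D3(BJ)/def2-SVP.

What do C3-S10 and C4-S10 look like on the way up? At 25% of the stretch of the path in which the bonds change the electronic energy at B3LYP-D3(BJ)/def2-SVP in the gas phase is 14.7 kcal/mol above the minimum at the reactant end of the path, with C3-S10 at 2.24 Å (bond order 0.46), C4-S10 at 2.01 Å (0.59). Where does the transition state lie? The transition state lies at 48% of the stretch of the path in which the bonds change. The blind forecast that the transition state would be central does not hold: judged by how far the bond changes have come at the transition state, 64% on average (under 40% early, over 60% late), the transition state is late; the per cent of the stretch says where it lies on the way, which is another measure.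

How high is that saddle? The calculation finds a barrier in electronic energy above the minimum at the reactant end of the path at ωB97M-V/def2-TZVP//B3LYP-D3(BJ)/def2-SVP in the gas phase that comes to 37.0 kcal/mol. Beside it stands a barrier in electronic energy above the minimum at the reactant end of the path at B3LYP-D3(BJ)/def2-SVP in the gas phase that comes to 20.3 kcal/mol. The blind forecast of 29.0 kcal/mol for the barrier in electronic energy above the minimum at the reactant end of the path at B3LYP-D3(BJ)/def2-SVP in the gas phase lies 8.7 kcal/mol over the calculated value.

Do C3-S10 and C4-S10 change together or one after the other? C3-S10 is half changed at 34% of the stretch of the path in which the bonds change. C4-S10 is half changed at 44% of that stretch. The blind forecast that C4-S10 would change before C3-S10 along the path has the numbers leaning against it: they put C3-S10 ahead, though not by enough on every measure for a firm call.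

And the shape of the path? The forecast that the path would run in one stage holds: the path has a single stage.

What remains of C3-S10 and C4-S10 past the saddle? At 74% of the stretch of the path in which the bonds change the electronic energy at B3LYP-D3(BJ)/def2-SVP in the gas phase is 17.1 kcal/mol above the minimum at the reactant end of the path, with C3-S10 at 2.75 Å (bond order 0.07), C4-S10 at 2.58 Å (0.13). The point at 74% of that stretch is not the path's end: its energy stands 3.8 kcal/mol above the minimum at the product end of the path. The step carries a 13.3 kcal/mol reaction energy in electronic energy between the minima at the two ends of the path at B3LYP-D3(BJ)/def2-SVP in the gas phase. The forecast that the step would be exothermic does not hold at this level. On the same geometries the more reliable ωB97M-V/def2-TZVP gives this step a reaction energy of +21.5 kcal/mol.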